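How high is the climb from this open chain to its ring? The step as drawn is `C[Si](C)(C)[C:3](=[CH2:6])[N-:9][N+:1]#[C:7]C>>C[Si](C)(C)[C:3]1=[N:9][N:1]=[C:7](C)[CH2:6]1`. The step drawn here, read from left to right, is a 1,5-electrocyclisation of an N-vinyl nitrile imine.

Read along the chain. C6 is a methylene end, double-bonded to C3, and C3 carries the trimethylsilyl group. C3 is bonded to N9, the atom with the formal negative charge. N9 is bonded to N1, which has the formal positive charge and a triple bond to C7, and C7 carries a methyl group. The product is a five-membered ring holding two adjacent nitrogens. Only one bond is drawn as new: C7-C6 forms. The rest is a shift of bonds along the chain: C3-C6 drops to a single bond, N9-C3 rises to a double bond, and C7-N1 goes from triple to double.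

Three things are open. How far apart are the two closing carbons at the transition state? How far have the shifting bonds moved by then? Does charge pass between the two ends as they meet?

By bond order is meant the Wiberg bond order in the IAO basis, by charge the IAO charge, at B3LYP-D3(BJ)/def2-SVP. The optimised structure has C7-C6 at 2.40 Å at the transition state, and then C7-C6 at 1.50 Å at the product end of the path. C7-C6 has covered 26% of the way to its product bond order at the transition state, and the saddle point is early. Along the chain the calculation shows C3-C6 with a bond order of 1.54 at the transition state, beside N9-C3 with a bond order of 1.34. Next along the chain come C7-N1 with a bond order of 2.06 and N9-N1 with a bond order of 1.32.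

Now the two ends. The methylene end is C6 with a charge of -0.36 e at the reactant end of the path, then C6 with a charge of -0.37 e at the transition state. For the other end there is C7 with a charge of 0.01 e at the reactant end of the path, then C7 with a charge of 0.07 e at the transition state.

Back to the opening question. The path has a single stage. Unless something else is named, an energy here is an electronic energy at ωB97M-V/def2-TZVP on geometries from B3LYP-D3(BJ)/def2-SVP in the gas phase, and a barrier is counted from the minimum at the reactant end of the path. How much does the height depend on the method? With the saddle point and the minima on both sides kept as optimised at B3LYP-D3(BJ)/def2-SVP, the barrier in electronic energy above the minimum at the reactant end of the path in the gas phase comes to 16.7 kcal/mol at B3LYP-D3(BJ)/def2-SVP, 15.4 kcal/mol at B3LYP/6-31G(d), 14.1 kcal/mol at B3LYP-D3(BJ)/6-31G(d), 17.4 kcal/mol at M06-2X/def2-TZVP and 13.6 kcal/mol at ωB97M-V/def2-TZVP. Does a continuum solvent shift the climb? Going from the gas phase to the SMD (solvation model based on density) continuum model of acetonitrile at B3LYP-D3(BJ)/def2-SVP, in electronic energy, moves the barrier, counted from the reactant at its lowest located minimum, by 0.6 kcal/mol, which counts as about the same. The path ends at the ring with a reaction energy of -51.1 kcal/mol in electronic energy between the minima at the two ends of the path at ωB97M-V/def2-TZVP//B3LYP-D3(BJ)/def2-SVP in the gas phase.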